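On the left of `c1ccc([C:3]#[N+:4][CH2-:7])cc1.C[C:6]#[C:9]CC#N>>C[C:6]1=[C:9](CC#N)[CH2:7][N:4]=[C:3]1c1ccccc1`, a phenyl group sits on C3, N4 stands between C3 and C7, and C7 is a methylene end; C6 carries a methyl group and C9 a cyanomethyl group. Partner A is `[CH2-:7][N+:4]#[C:3]c1ccccc1`, which bears C3, N4 and C7, and partner B is `C[C:6]#[C:9]CC#N`, which bears C6 and C9. As drawn, from left to right, this step is a 1,3-dipolar cycloaddition of a nitrile ylide to an alkyne. Two new carbon-carbon bonds must form, C3-C6 and C7-C9. C6-C9 and C3-N4 are each drawn as a triple bond on the left and as a double bond on the right. The product is a five-membered ring with one nitrogen.

From the structures one would expect C7, the carbanion-like end, to reach for the more electrophilic alkyne carbon. The forecaster reasoned that the cyano group would draw on C9 inductively and that C9 would be the natural target for C7. The phenyl group on C3 was thought to keep that end less reactive. The forecaster concluded that C7-C9 would be further along than C3-C6 at the transition state, and that C3-C6 would still be long there. The forecaster argued that the alkyne would have to bend at both ends and that the ylide would have to leave its near-linear shape. It expected the ordering of the two partners to add a further cost above their complex.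

What does the saddle point look like? The optimised structure, with a single imaginary frequency of 310i cm-1, shows C3-C6 at 2.49 Å and C7-C9 at 2.47 Å at the transition state. For the new bond at the phenyl end, the forecast of 2.50 Å for C3-C6 was 0.01 Å too long, which counts as a hit. The forecast of 2.20 Å for C7-C9 was 0.27 Å too short. The path ends with C3-C6 at 1.49 Å at the product end of the path and C7-C9 at 1.50 Å.

How far has each bond come at that point? Charges are IAO charges and bond orders are Wiberg bond orders in the IAO basis, at B3LYP-D3(BJ)/def2-SVP. C3-C6 has covered 18% of the way to its product bond order at the transition state, and C7-C9 has covered 19% of the way to its product bond order. On the balance between the two forming bonds, the blind forecast that C7-C9 would be further along than C3-C6 at the transition state does not hold: C7-C9 and C3-C6 are about equally far along at the transition state. The neighbouring bonds show C6-C9 with a bond order of 2.58 at the transition state and C7-N4 with a bond order of 1.47. The transition state is early, and along the path the bonds change in one stage.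

Which partner gives electrons? Partner A has given up 0.12 e of charge at the transition state, and partner B has taken up 0.12 e of charge at the transition state. In the frontier orbitals, the gap from the HOMO of partner A to the LUMO of partner B at B3LYP-D3(BJ)/def2-SVP, 5.8 eV, and the gap from the HOMO of partner B to the LUMO of partner A at B3LYP-D3(BJ)/def2-SVP, 5.9 eV, are about the same.

How high is the climb? The setting, unless another is named: free energy (harmonic, 1 atm), ωB97M-V/def2-TZVP//B3LYP-D3(BJ)/def2-SVP, the gas phase, with a barrier measured from the complex of the two partners. The calculation gives an 18.6 kcal/mol barrier at ωB97M-V/def2-TZVP//B3LYP-D3(BJ)/def2-SVP in the gas phase, in free energy (harmonic, 1 atm), above the complex of the two partners. The blind forecast of 15.0 kcal/mol for the barrier in free energy (harmonic, 1 atm) above the complex of the two partners at ωB97M-V/def2-TZVP//B3LYP-D3(BJ)/def2-SVP in the gas phase was 3.6 kcal/mol too low.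

What does it cost to bend each partner into shape? The 9.5 kcal/mol of electronic energy to distort partner A, the 9.0 kcal/mol of electronic energy to distort partner B and the electronic interaction energy of -12.2 kcal/mol between them add up to the barrier of 6.3 kcal/mol in electronic energy above the separated molecules at B3LYP-D3(BJ)/def2-SVP in the gas phase.

The step ends with a reaction energy of -78.3 kcal/mol at ωB97M-V/def2-TZVP//B3LYP-D3(BJ)/def2-SVP in the gas phase, in free energy (harmonic, 1 atm), between the minima at the two ends of the path.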